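In `N#C[C:7]1=[C:2](C#N)[C@@:4]2(c3ccc(Br)cc3)[CH:10]=[CH:6][C@@H:11]1[CH2:1][CH2:8]2>>N#C[c:7]1[c:2](C#N)[c:4](-c2ccc(Br)cc2)[cH:10][cH:6][cH:11]1.[CH2:1]=[CH2:8]`, the two bridgehead carbons carry different substituents: C4 bears a bromophenyl group, whereas C11 bears one hydrogen. C4 is attached to C2, and C11 is attached to C7. C2 and C7 are joined by a double bond, and each carries a cyano group. On the other side, C10 and C6 form a second double bond, each with one hydrogen, and link C4 to C11 by a separate route. The third bridge between C4 and C11 consists of the two methylene carbons C8 and C1.

As drawn, two bonds break, C4-C8 and C11-C1, and they stand on these differently substituted bridgeheads. C1-C8 rises to a double bond and leaves as ethene. The ring through C4, C2, C7, C11, C6 and C10 becomes the arene ring, with the bromophenyl group and both cyano groups still in place. As drawn, from left to right, this step is a retro-Diels-Alder loss of an alkene from a bicyclooctadiene to an arene.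

How high is the saddle point of this step? From which point on the energy surface is its height counted? And how does the number respond when the level of theory is changed on the same geometries? One saddle point can carry several correct numbers, and each one needs its terms stated.

For the reference convention, the level is ωB97M-V/def2-TZVP//B3LYP-D3(BJ)/def2-SVP in the gas phase and the energies are given in electronic energy, unless something else is named; a barrier is counted from the reactant at its lowest located minimum. On that basis, the calculation finds a barrier in electronic energy above the reactant at its lowest located minimum at ωB97M-V/def2-TZVP//B3LYP-D3(BJ)/def2-SVP in the gas phase that comes to 35.1 kcal/mol.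

The reactant is a single molecule, and the count has two possible starting points: its lowest minimum and the minimum at the reactant end of the path. Taken from the second of these, the step has a barrier in electronic energy above the minimum at the reactant end of the path at ωB97M-V/def2-TZVP//B3LYP-D3(BJ)/def2-SVP in the gas phase that comes to 35.1 kcal/mol.

The next question concerns the level of theory, with the structures held fixed. Here, on the geometries optimised at B3LYP-D3(BJ)/def2-SVP, the saddle point's and those of the minima on both sides, the barrier in electronic energy above the reactant at its lowest located minimum in the gas phase comes to 28.2 kcal/mol at B3LYP-D3(BJ)/def2-SVP, 31.7 kcal/mol at M06-2X/def2-TZVP, 37.4 kcal/mol at ωB97X-D/def2-SVP, 35.1 kcal/mol at ωB97X-D/def2-TZVP and 35.1 kcal/mol at ωB97M-V/def2-TZVP.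

How far does each level move the number away from the value at the level of the geometries? Set against B3LYP-D3(BJ)/def2-SVP, M06-2X/def2-TZVP//B3LYP-D3(BJ)/def2-SVP raises the barrier, counted from the reactant at its lowest located minimum, by 3.5 kcal/mol, both in electronic energy in the gas phase. Next, set against B3LYP-D3(BJ)/def2-SVP, ωB97X-D/def2-SVP//B3LYP-D3(BJ)/def2-SVP raises the barrier, counted from the reactant at its lowest located minimum, by 9.2 kcal/mol, both in electronic energy in the gas phase. Finally, set against B3LYP-D3(BJ)/def2-SVP, ωB97X-D/def2-TZVP//B3LYP-D3(BJ)/def2-SVP raises the barrier, counted from the reactant at its lowest located minimum, by 6.9 kcal/mol, both in electronic energy in the gas phase.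

There remains the end of the path, where the arene `N#Cc1cccc(-c2ccc(Br)cc2)c1C#N` and ethene `C=C` stand as products.

The step has a reaction energy of -0.4 kcal/mol in electronic energy between the minima at the two ends of the path at ωB97M-V/def2-TZVP//B3LYP-D3(BJ)/def2-SVP in the gas phase.

The path shows a reaction energy of -5.4 kcal/mol in electronic energy between the minima at the two ends of the path at B3LYP-D3(BJ)/def2-SVP in the gas phase.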